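Three groups sit next to the metal in the complex you asked about: `[Pd+:1](<-[OH:3][B-:5](O)(O)[c:4]1sccc1)(<-[P:2](C(C)(C)C)(C(C)(C)C)C(C)(C)C)[c:6]1ccccc1[C@H](N1C(CCC1)=O)c1c(O)ccc2ccccc12>>[Pd:1](<-[P:2](C(C)(C)C)(C(C)(C)C)C(C)(C)C)([c:6]1ccccc1[C@@H](c1c2c(cccc2)ccc1O)N1CCCC1=O)([c:4]1cccs1)<-[OH:3][B:5](O)O`

Pd1 carries tri-tert-butylphosphine through P2. An aryl ring holds Pd1 through C6, and its neighbouring ring carbon bears a carbon carrying a pyrrolidinone nitrogen and a naphthol ring. The third group is a boronate tied through O3, with two further hydroxyl groups and a thienyl ring on B5. The drawing leaves it out, but C4 bridges B5 and Pd1 from the start. The step is the transmetalation of an aryl boronate to palladium. C4 leaves B5 for Pd1. The energies and coordinates come from OrbMol v2 (a neural network potential).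

The forecaster saw a cationic palladium centre paired with an anionic boronate, with the ring through Pd1, O3, B5 and C4 already assembled, and judged that most of the costly organising was done. It reasoned that C4, beside sulfur and attached to negatively charged boron, was electron-rich and ready to migrate to the electrophilic metal, and it predicted a low barrier, kept from being negligible by ring strain and by crowding from the tert-butyl groups and the naphthol-lactam arm. At the transition state it pictured the thienyl ring tilted, with C4 bonded to both metal and boron and the new bond only slightly longer than a finished one. It expected the carbon to boron bond to stretch only moderately, reasoning that boron leaves late in this kind of substitution. For the product it saw a neutral palladium diorganyl holding boric acid weakly through O3, and it judged that the collapse of charge separation and a strong metal to carbon bond favoured that side. A strong donor now opposite the phosphine and a weakened oxygen donor argued against this, and it settled on moderate exothermicity.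

How much does the move cost? Gas-phase electronic energy is meant, counted from the starting form. The calculation shows a climb of 7.6 kcal/mol to the saddle point. The barrier belongs to a single initial conformer. The forecast of 10.0 kcal/mol for the barrier came out 2.4 kcal/mol too high. Counted from the start, the final form is 11.7 kcal/mol lower. On end minus start the forecaster offered -14.0 kcal/mol, which is 2.3 kcal/mol too low. The final form then faces 19.3 kcal/mol for the reverse step. The potential was built to copy ωB97M-V/def2-TZVPD.

Now follow the atoms. Pd1-C4 is 2.47 Å in the first minimum, 2.17 Å at the transition state and 2.02 Å in the second minimum. For the forming bond at the transition state the guess stood at 2.20 Å, 0.03 Å too long. C4-B5 moves from 1.66 Å in the first minimum to 2.01 Å at the transition state. On the breaking bond at the saddle point the forecaster said 1.80 Å, which is 0.21 Å too short. Around Pd1, C4 faces P2 and O3 faces C6 in the transition state. The angle C4-Pd1-O3 passes from 67° in the first minimum to 78° in the transition state and to 85° in the second minimum. Pd1-O3 runs from 2.15 Å in the first minimum to 2.19 Å at the transition state. Pd1-C6 reads 2.00 Å in the transition structure, against 1.98 Å in the first minimum and 2.00 Å in the second minimum. B5-O3 stands at 1.46 Å at the saddle point, against 1.52 Å in the first minimum and 1.38 Å in the second minimum. The total of the angles between the oxygens at B5 reads 344° at the transition state, against 331° in the first minimum and 360° in the second minimum. This is a single step of the cycle, from a complex treated as already formed.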